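`C[C:9](C[C:4](=O)[N:1](C)C)=[O:3]`

Reading the drawing: C9 is a ketone carbonyl carbon, double-bonded to O3, with a methyl group and a methylene on it, and that methylene leads to C4, an amide carbonyl carbon that carries its own oxygen and N1, with two methyl groups on N1. The step in question: `C[C:9](C[C:4](=O)[N:1](C)C)=[O:3]>>C[C:9]1([N:1](C)C)C[C:4](=O)[O:3]1`. The bonds that change in this step: a carbon-nitrogen bond forms, a carbon-oxygen bond forms, a carbon-nitrogen bond breaks and a carbon-oxygen double bond becomes a single bond; the members of its class, steps that start from one molecule, drawn from two public data sets and recomputed here, share this pattern. The class takes in which changing bonds share an atom and leaves out all else in a structure; in size the members go up to 9 non-hydrogen atoms.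

The starting material is a single keto amide, its two carbonyl carbons one methylene apart. In it N1 is bonded to C4 and O3 is bonded to C9. Now the labels for the changes. N1-C4 breaks and N1-C9 forms, and these two concern the dimethylamino nitrogen. C4-O3 forms and C9-O3 drops to a single bond, and these two concern the ketone oxygen. At the saddle point the reacting atoms N1, C4, O3 and C9 form a ring of four atoms. The product is a four-membered lactone. In it C9 bears the methyl group, the methylene, N1 and O3, all by single bonds, and C4 is the lactone carbonyl carbon, bonded to O3.

The two barriers are taken from the minimum at the reactant end of the path; one level serves throughout, B3LYP-D3(BJ)/def2-SVP in the gas phase, for geometries and harmonic frequencies too; in this class one molecule passes through the saddle point. The energy that vibrations keep at absolute zero, the zero-point energy, differs between starting point and saddle point: that difference is added to the electronic barrier. The electronic barrier of this step, 63.5 kcal/mol, becomes 63.0 kcal/mol with zero-point energy: the correction amounts to -0.5 kcal/mol. Counted over 104 of the class's steps, the correction has a median of -1.8 kcal/mol; the middle four fifths reach from -3.2 kcal/mol to -0.8 kcal/mol; the step told here lies over that range. With only the electronic barrier of a further step in hand: take off 1.8 kcal/mol, keep 1.4 kcal/mol as margin; at least four of five counted steps lay inside. Applied here the rule yields 61.7 kcal/mol, the calculation 63.0 kcal/mol; that leaves 1.3 kcal/mol, which is inside the margin; the margin is the greater distance from the median to an end of the range, so a step past the end nearer the median may still fall inside it.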